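At the reactant end of the path, with every bond still as drawn on the left of the arrow, there are two molecules, and the whole step reads `COC[C:6](COC)=[S+:1][O-:2].FC(F)(F)[C:5]#[CH:8]>>COC[C:6]1(COC)[S:1][O:2][CH:8]=[C:5]1C(F)(F)F`. As drawn, from left to right, this step is a 1,3-dipolar cycloaddition of a sulfine (a thiocarbonyl oxide) to an alkyne.

What is the molecule on the left? It is the sulfine, a three-atom unit with S1 at its centre. S1 carries a formal positive charge, is double-bonded to C6 and is single-bonded to O2, which carries a formal negative charge. C6 and O2 are the two ends of the unit. C6 holds no hydrogen: it bears two identical methoxymethyl groups, each joined to it through a methylene carbon.

What does the alkyne bring? A triple bond between C5 and C8, with different groups at its two ends. C5 bears the trifluoromethyl group, and C8 bears a hydrogen atom.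

Which new bonds join the two molecules? Two of them. C6-C5 forms, and O2-C8 forms. The sulfine carbon thus ends up on the alkyne carbon with the trifluoromethyl group, and the sulfine oxygen on the alkyne carbon with the hydrogen.

What becomes of the bonds already present? C6-S1 drops to a single bond. C5-C8, triple on the left of the arrow, stands as a double bond on the right. S1-O2 is drawn as a single bond on both sides, and the formal charges on S1 and O2 are absent from the product. Every pair of atoms bonded on the left is still bonded on the right.

What does the product look like? C6, S1, O2, C8 and C5 make up a neutral ring of five atoms. C6 now has four single bonds: to S1, to C5 and to the two methylene carbons. C5 keeps the trifluoromethyl group and is double-bonded to C8, which holds its hydrogen and is bonded to O2.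

How far have C6-C5 and O2-C8 come at the saddle point, where the reacting atoms form a ring of five atoms, and where does this step stand among others of its class?

How far a bond has come means the share that it has made of its change in Wiberg bond order between the path's two ends; energies are electronic, at B3LYP-D3(BJ)/def2-SVP, in the gas phase, counted from the complex of the two partners. 14.5 kcal/mol up to the saddle point, -62.3 kcal/mol from end to end of the path. The saddle point has C6-C5 at 2.40 Å (bond order 0.25) and O2-C8 at 2.01 Å (bond order 0.36).

28%: so far, on the mean, the two forming bonds have come at the saddle point; over 405 steps of the class, computed alike, the median is 30%, and the middle eight tenths run from 28% to 31%: this step lies at the lower edge of that span, within a point of its end. Cut in two at their median reaction energy, -57.5 kcal/mol, these steps stand so: the more downhill half has its saddle points at a median of 29%, the other half at 30%: within a point of each other: in this class the two halves do not part; this step is of the more downhill half. Its class beside two others computed alike, in the order of their median reaction energies; each gives that median and the median of how far the bonds have come at the saddle points: this step's class, 405 steps: -57.5 kcal/mol, 30%; a six-electron ring closure of a dienylketene to a cyclohexa-2,4-dienone, 94 steps: -28.2 kcal/mol, 28%; an azide-tetrazole ring closure, 382 steps: +0.9 kcal/mol, 36%. On a next step of this step's class allow for 2 points to either side of the class's median: eight of ten or more of its steps lie within that. The def2-SVP basis is too small for the bonds of oxidised sulfur. With the geometries unchanged, a better level, ωB97M-V/def2-TZVP, gives this step a barrier of 22.1 kcal/mol and a reaction energy of -53.4 kcal/mol. At ωB97M-V/def2-TZVP the median reaction energy for this step's class would be about -50 kcal/mol in place of -57.5 kcal/mol. At ωB97M-V/def2-TZVP the median reaction energy for the azide-tetrazole ring closure would be about -5 kcal/mol in place of +0.9 kcal/mol, so over half of the steps counted for it are downhill, not uphill.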